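How close can a forecast made from the structures alone come to the barrier and transition state of this step?

Begin with what the forecaster could see: the structures, the bonds that change, the level, the medium and the question asked. It could see no number from the calculation. The step as drawn is `O=[N+]([O-])c1cccc(C[CH:7]=[O+:6][BH3-:1])c1>>O=[N+]([O-])c1cccc(C[CH2:7][O:6][BH2:1])c1`. The step drawn here, read from left to right, is a hydride shift from boron to carbon in the Lewis adduct of a borane and a carbonyl compound.

Read the left side atom by atom. B1 is bonded to O6 and to H1, B1 carries a formal negative charge, and O6 carries a formal positive one. O6 is double-bonded to C7. C7 bears one hydrogen and is joined through a methylene group to a ring with a nitro group. On the right side the formal charges on B1 and O6 are gone. H1-C7 forms, B1-H1 breaks, and C7-O6 drops to a single bond.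

The forecaster reasoned that the charges in the adduct would make C7 strongly electrophilic. It thought that H1 was held in contact with C7, and that the transfer should be easy once the complex had formed. The forecaster judged that C7 was unshielded and a good hydride acceptor. It expected the nitro group to help slightly through the methylene group, and it expected the methylene group to roughly cancel that help. The forecaster concluded that the barrier would be typical of reductions at so open a carbon.

For the geometry, the forecaster expected B1-H1 to stretch only moderately, because transfer to so electrophilic a carbon should release energy. It reasoned that the geometry of the transfer would still force a fairly symmetric arrangement. It pictured a central transition state, and it guessed one length for B1-H1 and one for H1-C7.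

Now to the calculation. For all that follows, energies are given in electronic energy at ωB97X-D/def2-TZVP//B3LYP-D3(BJ)/def2-SVP in the gas phase, unless something else is named, and a barrier is counted from the reactant at its lowest located minimum. Across the two ends of the step the calculation gives a -42.0 kcal/mol reaction energy in electronic energy between the separate, relaxed molecules of the two sides at ωB97X-D/def2-TZVP//B3LYP-D3(BJ)/def2-SVP in the gas phase. The climb between them comes out as a 13.3 kcal/mol barrier in electronic energy above the reactant at its lowest located minimum at ωB97X-D/def2-TZVP//B3LYP-D3(BJ)/def2-SVP in the gas phase. The blind forecast of 9.0 kcal/mol for the barrier in electronic energy above the reactant at its lowest located minimum at ωB97X-D/def2-TZVP//B3LYP-D3(BJ)/def2-SVP in the gas phase lies 4.3 kcal/mol under the calculated value.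

Next, the geometry. On the boron side the path opens with B1-H1 at 1.22 Å at the reactant end of the path, and next comes B1-H1 at 1.24 Å at the transition state. The forecast of 1.34 Å for B1-H1 is 0.10 Å longer than the calculated value and counts as a hit. The carbon side pairs H1-C7 at 1.10 Å at the product end of the path with H1-C7 at 2.12 Å at the transition state. The forecast of 1.45 Å for H1-C7 is 0.67 Å shorter than the calculated value.

How far have the bonds come at that point? For this question, by bond order is meant the Wiberg bond order in the IAO basis, by charge the IAO charge, at B3LYP-D3(BJ)/def2-SVP. The two bonds carrying the hydrogen come out with a B1-H1 bond order of 0.89 at the transition state and an H1-C7 bond order of 0.05. Around O6 the calculation has a C7-O6 bond order of 1.58 and a B1-O6 bond order of 0.49. The charges pair -0.25 e on B1 at the reactant end of the path with -0.19 e on B1 at the transition state. On the carbon, the pairing is 0.28 e on C7 at the reactant end of the path with 0.32 e on C7 at the transition state.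

In terms of progress, B1-H1 has covered 7% of the way to its product bond order, and H1-C7 has covered 3% of the way to its product bond order. The two forming and breaking bonds have made 5% of their change in bond order on average. At the transition state, B1-H1 and H1-C7 are about equally far along. Along the path the bonds change in one stage. The blind forecast that the transition state would be central does not hold: the saddle point is early.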